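Which bonds have to be made and which have to be broken in `C=CC[N+:2](=[CH2:8])[O-:4].C[C:1]#[C:9]C=O>>C=CC[N:2]1[CH2:8][C:1](C)=[C:9](C=O)[O:4]1`? As drawn, from left to right, this step is a 1,3-dipolar cycloaddition of a nitrone to an alkyne. Look at the left side and you find two molecules. The nitrone is `C=CC[N+:2](=[CH2:8])[O-:4]`: its nitrogen, N2, carries a formal plus charge and is joined to three partners, namely the oxygen O4 with a formal minus charge, the methylene end C8 through a double bond, and an allyl group through a single bond. The alkyne is `C[C:1]#[C:9]C=O`: a carbon-carbon triple bond runs between C1 and C9, with a methyl group on C1 and an aldehyde group on C9. Neither alkyne carbon bears a hydrogen. What do you have to make? Two bonds: C8-C1 forms, and O4-C9 forms. The methylene end of the nitrone is thus joined to the carbon with the methyl group, and the oxygen to the carbon with the aldehyde group. What gives way in return? C8-N2 drops to a single bond, and C1-C9, a triple bond on the left, is a double bond on the right. How many atoms take part? At the saddle point the reacting atoms form a ring of five atoms. The product is `C=CC[N:2]1[CH2:8][C:1](C)=[C:9](C=O)[O:4]1`. Its two new bonds close a five-membered ring, with a carbon-carbon double bond between C1 and C9, and N2 and O4 bear no formal charge. The allyl group on N2 and the aldehyde group on C9 stand there just as they stand on the left.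

Electronic energies in the gas phase, barriers from the separated molecules; both levels on geometries from B3LYP-D3(BJ)/def2-SVP. Between B3LYP-D3(BJ)/def2-SVP and B3LYP-D3(BJ)/def2-TZVP this step's barrier moves by +5.4 kcal/mol: from 3.0 kcal/mol to 8.4 kcal/mol. Eight of ten of the 194 steps of its class computed alike show a move between +3.8 kcal/mol and +5.4 kcal/mol, with a median of +4.6 kcal/mol: this step lies at the upper edge of that span. For a next step of this class computed alike: add the class's median to the barrier at B3LYP-D3(BJ)/def2-SVP and allow for 0.8 kcal/mol: so near the sum came to the barrier at B3LYP-D3(BJ)/def2-TZVP in eight of ten or more of these steps. For this step too the sum came within the allowance: 7.6 kcal/mol, 0.8 kcal/mol from its barrier at B3LYP-D3(BJ)/def2-TZVP.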